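In `C/[C:8](O)=[N:3]/[CH:1](C)[CH:4]=O>>C[C:8](O)(/[N:3]=[CH:1]\C)[CH:4]=O` the bond to make is C8-C4 and the bond to break is C1-C4. What is called its class here: steps of two public data sets, computed anew, whose bonds form, break and change in order between the same elements and in the same pattern as this one's. Reactant first, so I can rebuild it from memory. It is an open chain with one nitrogen in the middle, and that nitrogen, N3, links the two carbons at issue. On one side stands C8, which carries a methyl group and a hydroxyl group and is double-bonded to N3. On the other side stands C1, which carries a hydrogen and a methyl group and is single-bonded to N3. The third substituent on C1 is C4, the carbon of a formyl group, and C4 bears its own hydrogen and a double bond to oxygen. Nothing is charged as drawn, and neither drawn molecule holds a ring. The formyl group is what changes partner: C4 leaves C1 and ends on C8. Two other bonds change in order: C1-N3 rises to a double bond, and C8-N3 drops to a single bond. N3 keeps both of its carbon neighbours. At the saddle point C1, N3, C8 and C4 form a ring of four atoms, with N3 as its one nitrogen. No bond to hydrogen is made or broken, and the two molecules are isomers. What is new in the product: C8 now bears the formyl group beside its methyl and hydroxyl groups, with a single bond to N3, and C1 is left with its hydrogen, its methyl group and a double bond to N3. Geometries from B3LYP-D3(BJ)/def2-SVP; on them electronic energies in the gas phase, barriers from the minimum at the reactant end of the path. -0.5 kcal/mol: by so much this step's barrier moves from B3LYP/def2-SVP, 73.0 kcal/mol, to B3LYP-D3(BJ)/def2-SVP, 72.5 kcal/mol. For that change the class's median is -0.6 kcal/mol over 135 steps computed alike; eight of ten lie between -1.4 kcal/mol and +0.3 kcal/mol; this step lies inside that span. In eight of ten or more of these steps the class's median, added to the barrier at B3LYP/def2-SVP, gave the barrier at B3LYP-D3(BJ)/def2-SVP to within 0.9 kcal/mol: on a next step of the class computed alike allow for that much. This step's own sum, 72.4 kcal/mol, misses its barrier at B3LYP-D3(BJ)/def2-SVP by 0.1 kcal/mol: within the allowance; without the median added the miss is 0.5 kcal/mol; this step is one of the 135 steps counted.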